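`C=CC[N:7]=[N+:5]=[N-:2].Fc1cccc([C:1]#[CH:4])c1`

Five azides, one alkyne. Every azide here carries its group on N7, one end of a chain of three nitrogens, with N5 in the middle and N2 at the free end. The alkyne is the same in all five, `[CH:4]#[C:1]c1cccc(F)c1`: C1 and C4 are the two carbons of its triple bond, C1 bears the phenyl ring with its fluorine, and apart from C1, C4 carries a hydrogen and nothing else. The allyl case shows the whole job: `C=CC[N:7]=[N+:5]=[N-:2].Fc1cccc([C:1]#[CH:4])c1>>C=CC[n:7]1[n:5][n:2][c:1](-c2cccc(F)c2)[cH:4]1`.

Two bonds form, N7-C4 and N2-C1. Three atoms of the new ring come from the azide and two from the alkyne, and the product drawn as `C=CC[n:7]1[cH:4][c:1](-c2cccc(F)c2)[n:2][n:5]1` is a five-membered triazole ring. As drawn, the azide has a positive charge on N5 and a negative one on N2, and the triazole has no formal charges. The varying group stands directly on N7, one of the atoms that takes up a new bond. N5 and N7 stand between that group and N2. In the finished ring, C4 lies between the group-bearing N7 and the aryl-bearing C1.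

What changes from member to member is the group on N7, and all five put a carbon directly on that nitrogen. The methyl member `C[N:7]=[N+:5]=[N-:2]` is the plain case. The ethyl member `CC[N:7]=[N+:5]=[N-:2]` adds one carbon to that group. In the allyl member `C=CC[N:7]=[N+:5]=[N-:2]`, a methylene carbon stands on N7, with a carbon-carbon double bond one atom out. In the methoxymethyl member `COC[N:7]=[N+:5]=[N-:2]`, a methylene carbon again stands on N7, this time with an oxygen one atom out. The vinyl member `C=C[N:7]=[N+:5]=[N-:2]` is drawn differently: the carbon on N7 is itself part of a double bond. The drawings give two groups, then: four members with a saturated carbon on N7, and the vinyl member with a double-bonded carbon there.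

My practical question is simple: does the choice of azide change the job? How high is the climb for each one, and where does the vinyl member stand among the other four? The setting, unless another is named: electronic energy, ωB97M-V/def2-TZVP//B3LYP-D3(BJ)/def2-SVP, the gas phase, with a barrier measured from the separated molecules. With the alkyne held the same, in rising order of the barrier in electronic energy above the separated molecules at ωB97M-V/def2-TZVP//B3LYP-D3(BJ)/def2-SVP in the gas phase: the ethyl member, 19.8 kcal/mol, and the allyl member, 20.0 kcal/mol, and the methoxymethyl member, 20.0 kcal/mol, and the methyl member, 20.2 kcal/mol, about the same; the vinyl member, 21.5 kcal/mol. Those five values leave a range of 1.7 kcal/mol between the lowest and the highest value of the barrier in electronic energy above the separated molecules at ωB97M-V/def2-TZVP//B3LYP-D3(BJ)/def2-SVP in the gas phase in the series.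

Which other quantity changes from member to member along with the barrier? I start with the energy of the whole step, from the two starting molecules to the triazole. For `C=CCn1cc(-c2cccc(F)c2)nn1` the calculation has a reaction energy of -76.1 kcal/mol in electronic energy between the separate, relaxed molecules of the two sides at ωB97M-V/def2-TZVP//B3LYP-D3(BJ)/def2-SVP in the gas phase for the allyl member. For `COCn1cc(-c2cccc(F)c2)nn1` there is a reaction energy of -75.4 kcal/mol in electronic energy between the separate, relaxed molecules of the two sides at ωB97M-V/def2-TZVP//B3LYP-D3(BJ)/def2-SVP in the gas phase for the methoxymethyl member. The triazole `Cn1cc(-c2cccc(F)c2)nn1` comes with a reaction energy of -76.4 kcal/mol in electronic energy between the separate, relaxed molecules of the two sides at ωB97M-V/def2-TZVP//B3LYP-D3(BJ)/def2-SVP in the gas phase for the methyl member. Its neighbour `CCn1cc(-c2cccc(F)c2)nn1` goes with a reaction energy of -76.5 kcal/mol in electronic energy between the separate, relaxed molecules of the two sides at ωB97M-V/def2-TZVP//B3LYP-D3(BJ)/def2-SVP in the gas phase for the ethyl member. And `C=Cn1cc(-c2cccc(F)c2)nn1` has a reaction energy of -73.2 kcal/mol in electronic energy between the separate, relaxed molecules of the two sides at ωB97M-V/def2-TZVP//B3LYP-D3(BJ)/def2-SVP in the gas phase for the vinyl member.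

Now the geometry at the top of the climb. How long are the two new bonds there, in each member? Taking the bond on the nitrogen with the varying group, in rising order of the length of N7-C4 at the transition state: the ethyl member, 2.13 Å, and the methyl member, 2.13 Å, and the allyl member, 2.14 Å, and the methoxymethyl member, 2.14 Å, about the same; the vinyl member, 2.18 Å. Taking the bond on the aryl side, in rising order of the length of N2-C1 at the transition state: the vinyl member, 2.22 Å; the allyl member, 2.27 Å, and the methoxymethyl member, 2.27 Å, and the methyl member, 2.28 Å, and the ethyl member, 2.29 Å, about the same. Within one member, the two bonds can also be set against each other. N7-C4 at the transition state of the ethyl member, 2.13 Å, is shorter than N2-C1, 2.29 Å, and N7-C4 at the transition state of the vinyl member, 2.18 Å, is shorter than N2-C1, 2.22 Å.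

Length is one measure of a forming bond, and bond order is another. Bond orders are Wiberg bond orders in the IAO basis, at B3LYP-D3(BJ)/def2-SVP. How much of the way to the finished bond has each one covered at the top of the climb? I take one member from the saturated group with a plain chain, one with the oxygen, and the vinyl member. N7-C4 has covered 23% of the way to its product bond order at the transition state of the ethyl member, and N2-C1 has covered 20% of the way to its product bond order. Set beside that, N7-C4 has covered 24% of the way to its product bond order at the transition state of the methoxymethyl member, and N2-C1 has covered 20% of the way to its product bond order. Then N7-C4 has covered 22% of the way to its product bond order at the transition state of the vinyl member, and N2-C1 has covered 21% of the way to its product bond order.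

Does one of the two bonds run out in front in these members? At the transition state of the ethyl member, N7-C4 and N2-C1 are about equally far along, and N7-C4 and N2-C1 are about equally far along at the transition state of the vinyl member. And where does the top of the climb fall on the path from azide and alkyne to triazole? The transition state is early in all five members.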